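Note to self: read the drawing before touching any energy. In `CCC(=O)c1ccc([C:6]#[N+:1][S-:5])cc1.[CH:8]#[CH:7]>>CCC(=O)c1ccc(-[c:6]2[n:1][s:5][cH:7][cH:8]2)cc1` the carbon C6 carries a benzene ring, and para to that attachment the same ring bears a propanoyl ketone group; the other reacting end of that molecule is the terminal sulfur S5, with a formal negative charge, and the formal positive charge stands on N1, between C6 and S5. As drawn, from left to right, this step is a 1,3-dipolar cycloaddition of a nitrile sulfide to an alkyne.

The left side holds two molecules. One is `CCC(=O)c1ccc([C:6]#[N+:1][S-:5])cc1`, an aryl ketone with its three-atom chain, in which a triple bond is drawn between C6 and N1. The other is `[CH:8]#[CH:7]`, plain acetylene: C7 and C8 joined by a triple bond, with one hydrogen on each carbon and no substituent. The right side holds one molecule, `CCC(=O)c1ccc(-[c:6]2[cH:8][cH:7][s:5][n:1]2)cc1`, an aryl ketone that bears a five-membered ring made of three carbons, one nitrogen and one sulfur. Two bonds form: C6-C8 joins the aryl-bearing carbon to one alkyne carbon, and S5-C7 joins the sulfur to the other alkyne carbon. The three-atom chain is bonded at both of its ends, and each alkyne carbon takes one new partner. No bond is drawn as cut, and no atom leaves. In a Kekulé drawing of the product, C6-N1 drops from a triple to a double bond, and C8-C7 drops from a triple to a double bond. The formal charges of the left side are absent from the product's drawing. The two alkyne ends are alike, so swapping the labels C7 and C8 gives the same product.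

In this class two molecules become one; the level is B3LYP-D3(BJ)/def2-SVP in the gas phase, for geometries and harmonic frequencies too; a reaction energy here is the product side's energy less the reactant side's, taken between the separate, relaxed molecules of the two sides. The correction of this step is +4.9 kcal/mol: its reaction energy is -83.1 kcal/mol in electronic energy and -78.2 kcal/mol with zero-point energy. Every vibration keeps some energy even at absolute zero, its zero-point energy; where two molecules join, part of their translation and rotation turns into new vibrations, which add to the product side's zero-point energy. For the 22,029 computed steps of whatever class in which two molecules become one, the largest with 28 non-hydrogen atoms, the corrections centre on a median of +4.5 kcal/mol, with four in five between +3.4 kcal/mol and +5.6 kcal/mol; a step of an unknown class can go by this: add 4.5 kcal/mol to its electronic reaction energy, give or take 1.1 kcal/mol. That margin comes from the classes counted, most of them cycloadditions, and holds less often outside them. In this one class 396 steps are counted: median correction +4.1 kcal/mol, four fifths of them between +3.6 kcal/mol and +4.8 kcal/mol; the step told here stands over that range. The finer rule puts the reaction energy with zero-point energy of a further step of the class at its electronic reaction energy plus 4.1 kcal/mol, margin 0.7 kcal/mol, as far as that range reaches from the median; a margin here is on the correction alone, not on the reaction energy's own accuracy. The coarser rule, worked on this step, gives -78.6 kcal/mol where the calculation has -78.2 kcal/mol: 0.4 kcal/mol apart, inside the coarser rule's margin of 1.1 kcal/mol. With the class's median instead, -83.1 kcal/mol plus 4.1 kcal/mol makes -79.0 kcal/mol, 0.8 kcal/mol away from the computed -78.2 kcal/mol, outside the class's margin of 0.7 kcal/mol; here the coarser rule comes nearer.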